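Let us begin with what the forecaster could see, and what not. On the board were the two drawn structures, the reactant `[H]/N=[C:6](/[C:5](N)=[C:2](\C)N)[CH2:4]C` and the product `C[C:2](N)([C:5](N)=[C:6]=N)[CH2:4]C`, the list of bonds that change, the level and the medium. No number of the calculation was on the board.

We read the drawings ourselves. In the reactant C4 is the methylene carbon of an ethyl group, and it is bonded to the imine carbon C6. C6 is bonded to C5, which bears an amino group, and C5 is doubly bonded to C2, which bears a methyl group and another amino group. In the product the ethyl group stands on C2. Between the two drawings C4-C6 breaks and C4-C2 forms. C5-C2 drops to a single bond, and C5-C6 rises to a double bond. The reacting atoms C4, C6, C5 and C2 form a ring of four at the transition state.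

Now the forecast. The forecaster pictured a bridged arrangement in which the migrating carbon would be partly bonded to both ends of the three-carbon unit. It reasoned, mistakenly, that a saturated carbon could not use both lobes of a p orbital in such a shift (such a carbon can, by migrating with inversion), and it inferred that the shift should be electronically disfavoured and costly. The forecaster thought that the amino groups would help with the charges that develop, and it thought that this help would not change the cost by much. The forecaster judged the product to be the less stable side, since it expected conjugation to be given up for a cumulated unit and a quaternary carbon. The forecaster concluded that the transition state should look like the product. It expected the new bond to be fairly advanced there, and it expected the breaking bond to be the more stretched of the two.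

Then we turn to the calculation, geometry before anything else. For the migrating carbon the calculation gives lengths of 2.30 Å for C4-C2 and 2.17 Å for C4-C6 at the transition state. The guess that the breaking bond would be the more stretched of the two does not hold. For what follows on bonding, the charges are IAO charges and the bond orders are of Wiberg's kind, in the IAO basis, at B3LYP-D3(BJ)/def2-SVP on the data set's geometries. The calculation gives C4-C2 with a bond order of 0.33 at the transition state and C4-C6 with a bond order of 0.39. On each bond's share of its change: C4-C2 stands at 34% of its change in bond order, and C4-C6 stands at 61% of its change in bond order. For the pair, on average the two forming and breaking bonds stand at 47% of their change in bond order. In the three-carbon unit the calculation gives C5-C6 with a bond order of 1.50 and C5-C2 with a bond order of 1.10. On the migrating carbon it puts a charge of -0.37 e on C4, and on the two ends a charge of 0.13 e on C6 and a charge of 0.20 e on C2.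

Now we need energies, and a convention for them: unless something else is named, an energy here is an electronic energy at B3LYP-D3/TZVP in the gas phase, and a barrier is counted from the reactant as the data set optimised it on its own. The saddle point and the energies, at B3LYP-D3/TZVP, come from the RGD1 data set, which assigned the saddle point to this reaction with a trained classifier and reports no path followed from it at a DFT level; ours, on the data set's geometries, are the bond orders and charges, at B3LYP-D3(BJ)/def2-SVP. For the forward direction the calculation gives a barrier of 78.7 kcal/mol in electronic energy at B3LYP-D3/TZVP in the gas phase (above the reactant as the data set optimised it on its own). Between the two sides it gives a 19.4 kcal/mol reaction energy in electronic energy at B3LYP-D3/TZVP in the gas phase (between the molecules of the two sides, each as the data set optimised it on its own). For the way back it gives a reverse barrier of 59.3 kcal/mol in electronic energy at B3LYP-D3/TZVP in the gas phase (above the product as the data set optimised it on its own).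

That leaves the verdicts, item by item. On the forming bond: the blind forecast of 2.15 Å for C4-C2 at the transition state is 0.15 Å shorter than the calculated value and counts as a hit. On the breaking bond: the forecast of 2.30 Å for C4-C6 is 0.13 Å longer than the calculated value and counts as a hit. On the look of the transition state: the blind forecast that the transition state would be late does not hold: this is a central transition state. On the height: the blind forecast of 55.0 kcal/mol for the barrier in electronic energy at B3LYP-D3/TZVP in the gas phase (above the reactant as the data set optimised it on its own) lies 23.7 kcal/mol under the calculated value.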